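On the left stands `C[C@H:6]([CH3:2])[Se@:4](c1ccc(Cl)cc1)=[O:9]`. As drawn, Se4 carries three groups: a para-chlorophenyl ring, the oxygen O9 and an isopropyl group bound through C6. C6 bears one hydrogen and two methyl groups. C2 is the carbon of one of these methyl groups, and H2 is one of its three hydrogens. The reaction as drawn is `C[C@H:6]([CH3:2])[Se@:4](c1ccc(Cl)cc1)=[O:9]>>C[CH:6]=[CH2:2].Clc1ccc([Se:4][OH:9])cc1`. The step drawn here, read from left to right, is a selenoxide syn elimination. The right side holds two separate molecules: propene, `C[CH:6]=[CH2:2]`, and para-chlorophenyl selenenic acid, `Clc1ccc([Se:4][OH:9])cc1`. H2 passes from C2 to O9: the H2-C2 bond breaks and the H2-O9 bond forms, which makes O9 a hydroxyl oxygen on Se4. The C6-Se4 bond breaks, and no bond joins the carbon chain to selenium on the right. C2-C6 rises to a double bond. In propene, C2 is the methylene end of that double bond, and C6 is the inner carbon, bearing the methyl group. The selenium-oxygen link is drawn double on the left and single on the right. Se4 has two neighbours on the product side: the ring carbon and O9. The energies are electronic, in the gas phase; by reaction energy is meant the difference between the separate, relaxed molecules of the two sides; one set of geometries, optimised at B3LYP-D3(BJ)/def2-SVP, serves both levels. This step's reaction energy reads 3.6 kcal/mol at M06-2X/def2-TZVP and 4.7 kcal/mol at ωB97M-V/def2-TZVP; that is a shift of +1.1 kcal/mol. In this class, with 99 steps counted, the median shift is +1.0 kcal/mol and eight of ten fall between +0.6 kcal/mol and +1.4 kcal/mol; among those counted, this step lies inside that span. Given a further step of the class, the class's rule gives its reaction energy at ωB97M-V/def2-TZVP as the one at M06-2X/def2-TZVP plus 1.0 kcal/mol, allowing 0.4 kcal/mol, as far as that span reaches from the median; the margin is on the shift between the two levels alone, not on how accurate either level is. Worked on this step, 3.6 kcal/mol plus 1.0 kcal/mol makes 4.6 kcal/mol; the value computed at ωB97M-V/def2-TZVP is 4.7 kcal/mol, a gap of 0.1 kcal/mol, inside the margin.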